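As a bench chemist I start with the drawing: `C[C:7]1=[CH:2][CH2:3][S:5][CH:6]=[CH:9]1>>C/[C:7]([CH:2]=[CH2:3])=[CH:9]/[CH:6]=[S:5]`. On the left stands a ring of six atoms with sulfur in it and one substituent, a methyl group on C7. Sulfur S5 has two carbon neighbours, the saturated C3, which carries two hydrogens, and C6, which carries one. C7 is bonded to C2 and to C9. C2 sits next to C3, and C9 sits next to C6, so the methyl-bearing carbon stands two bonds from each of the carbons on sulfur. On the right the ring is gone: the chain ends in a methylene group at C3 on one side and a carbon-sulfur double bond on the other, with the methyl group still on C7.

As drawn, from left to right, this step is a six-electron ring opening of a 2H-thiopyran, in which the bond from sulfur to the saturated ring carbon breaks, to an open-chain thiocarbonyl compound with a cis middle double bond.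

S5-C3 breaks. S5-C6, C3-C2 and C7-C9 each rise to a double bond, while C2-C7 and C9-C6 each drop to a single bond.

The saddle point and the minima on both sides were optimised at B3LYP-D3(BJ)/def2-SVP, in gas phase, and every other level here is a single point on those geometries. What does it cost to open this ring, and what does the finished step cost? How far do those numbers differ from level to level?

Unless something else is named, barriers are counted from the reactant at its lowest located minimum and given in electronic energy, in the gas phase, at B3LYP-D3(BJ)/def2-SVP.

The calculation finds a barrier that comes to 23.9 kcal/mol in electronic energy above the reactant at its lowest located minimum at B3LYP-D3(BJ)/def2-SVP in the gas phase. For the whole step the optimised structures have a reaction energy of 12.9 kcal/mol in electronic energy between the reactant and the product, each at its lowest located minimum at B3LYP-D3(BJ)/def2-SVP in the gas phase.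

Now the single points, one functional after another, and within a functional one basis set after another. The opening entry is a barrier that comes to 23.4 kcal/mol in electronic energy above the reactant at its lowest located minimum at B3LYP/6-31G(d)//B3LYP-D3(BJ)/def2-SVP in the gas phase. Beside it stands a reaction energy of 9.9 kcal/mol in electronic energy between the reactant and the product, each at its lowest located minimum at B3LYP/6-31G(d)//B3LYP-D3(BJ)/def2-SVP in the gas phase. In electronic energy in the gas phase, the change from B3LYP-D3(BJ)/def2-SVP to B3LYP/6-31G(d)//B3LYP-D3(BJ)/def2-SVP moves the barrier, counted from the reactant at its lowest located minimum, by 0.5 kcal/mol: the two values count as about the same.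

The next entry is a barrier that comes to 29.2 kcal/mol in electronic energy above the reactant at its lowest located minimum at M06-2X/6-311+G(d,p)//B3LYP-D3(BJ)/def2-SVP in the gas phase. With it comes a reaction energy of 15.7 kcal/mol in electronic energy between the reactant and the product, each at its lowest located minimum at M06-2X/6-311+G(d,p)//B3LYP-D3(BJ)/def2-SVP in the gas phase. In electronic energy in the gas phase, the change from B3LYP-D3(BJ)/def2-SVP to M06-2X/6-311+G(d,p)//B3LYP-D3(BJ)/def2-SVP raises the barrier, counted from the reactant at its lowest located minimum, by 5.3 kcal/mol.

That leaves a barrier that comes to 30.5 kcal/mol in electronic energy above the reactant at its lowest located minimum at M06-2X/def2-TZVP//B3LYP-D3(BJ)/def2-SVP in the gas phase. Its partner is a reaction energy of 16.6 kcal/mol in electronic energy between the reactant and the product, each at its lowest located minimum at M06-2X/def2-TZVP//B3LYP-D3(BJ)/def2-SVP in the gas phase. In electronic energy in the gas phase, the change from B3LYP-D3(BJ)/def2-SVP to M06-2X/def2-TZVP//B3LYP-D3(BJ)/def2-SVP raises the barrier, counted from the reactant at its lowest located minimum, by 6.6 kcal/mol.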